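Which groups sit on the reacting atoms of `Fc1ccccc1[C:9]([CH:7]=[CH2:5])=[N+:3]=[N-:8]>>Fc1ccccc1[C:9]1=[CH:7][CH2:5][N:8]=[N:3]1`? As drawn, from left to right, this step is a 1,5-electrocyclisation of a vinyldiazo compound to a 3H-pyrazole.

C9 carries three groups in the reactant: the fluorophenyl ring, the vinyl group and the diazo group. Fluorine stands on the ring carbon next to the ring carbon bound to C9. The vinyl group is C7 and C5: C7 is bound to C9 and bears one hydrogen, and C5 is a methylene end with two hydrogens. The diazo group is N3 and N8: N3 is bound to C9 and carries the formal plus charge, and N8 is the outer nitrogen and carries the formal minus charge.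

Which atoms have to meet? The open chain of the reacting atoms runs C5, C7, C9, N3, N8, and its two ends are C5 and N8. C5-N8 forms, and this new bond closes the chain on itself.

What changes along the chain? C5-C7 drops to a single bond. C7-C9 rises to a double bond. C9-N3 drops to a single bond. N3-N8 is drawn as a double bond on both sides of the arrow.

What is new in the product? The molecule `Fc1ccccc1[C:9]1=[CH:7][CH2:5][N:8]=[N:3]1` holds a five-membered ring of three carbons and two adjacent nitrogens, beside the fluorophenyl ring. C5 is now a ring methylene bound to N8, C9 bears the fluorophenyl ring as a member of the new ring, and N3 and N8 carry no formal charge as drawn.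

Electronic energies in the gas phase, barriers from the reactant at its lowest located minimum; both levels on geometries from B3LYP-D3(BJ)/def2-SVP.

-3.0 kcal/mol: by so much this step's barrier moves from M06-2X/def2-TZVP, 27.2 kcal/mol, to ωB97M-V/def2-TZVP, 24.2 kcal/mol. The class's own record, 54 steps computed alike: a median move of -3.4 kcal/mol, eight of ten from -3.8 kcal/mol to -3.0 kcal/mol: this step lies at the upper edge of that span. In eight of ten or more of these steps the class's median, added to the barrier at M06-2X/def2-TZVP, gave the barrier at ωB97M-V/def2-TZVP to within 0.4 kcal/mol: on a next step of the class computed alike allow for that much. For this step the sum is 23.8 kcal/mol and the barrier at ωB97M-V/def2-TZVP 24.2 kcal/mol: 0.4 kcal/mol apart, within the allowance; taken as it is, the barrier at M06-2X/def2-TZVP misses that at ωB97M-V/def2-TZVP by 3.0 kcal/mol; this step is one of the 54 steps counted.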